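The bonds to make and break, named by their atom labels, all stand in the drawn reaction: `CC(Cl)=[C:1]=[O:5].CC[C:6](C)=[C:3]=O>>CC[C@@:6]1(C)/[C:1](=C(/C)Cl)[O:5][C:3]1=O`. As drawn, from left to right, this step is a [2+2] cycloaddition of two ketenes to a 4-alkylidene beta-lactone (the diketene type).

Two bonds form, C6-C1 and C3-O5. C6-C3 drops to a single bond, and C1-O5 drops to a single bond. Nothing else on the drawing changes its bonding.

Now for the molecules that carry those atoms. One ketene, `CC(Cl)=[C:1]=[O:5]`, has C1 as its middle carbon. C1 is double-bonded to O5 on one side and, on the other side, to a carbon that bears a methyl group and a chlorine atom. The other ketene, `CC[C:6](C)=[C:3]=O`, has C3 as its middle carbon. C3 is double-bonded to C6 on one side and to an oxygen without a label on the other, and C6 bears a methyl group and an ethyl group.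

What I look at as a synthetic chemist is which double bond each ketene puts to use: the carbon-oxygen double bond of the chlorine-bearing ketene, and the carbon-carbon double bond of the ethyl-bearing ketene. C1 and O5 are the pair from one molecule, C6 and C3 the pair from the other, and each atom of one pair finds its new partner in the other pair.

The product has a four-membered ring made of C6, C1, O5 and C3. In that ring C3 bears its oxygen as a carbonyl and is joined to O5, C1 carries an exocyclic double bond to the carbon with the methyl group and the chlorine, and C6 bears its methyl and ethyl groups as a stereocentre drawn in a single configuration.

B3LYP-D3(BJ)/def2-SVP, gas phase, for energies, geometries and harmonic frequencies alike; in this class two molecules meet at the saddle point, and both barriers count from the separated molecules. Vibrations keep half a quantum each even at absolute zero: the zero-point energy; its change on the way to the saddle point goes into the barrier. 11.8 kcal/mol in electronic energy, 13.0 kcal/mol with zero-point energy: a correction of +1.2 kcal/mol. Four in five of 272 counted reactions of the class show a correction from +0.8 kcal/mol to +1.9 kcal/mol, median +1.3 kcal/mol. For a further reaction of the class: its electronic barrier plus 1.3 kcal/mol, margin 0.6 kcal/mol: enough in at least four of five counted reactions. This reaction's own sum, 13.1 kcal/mol, misses the computed 13.0 kcal/mol by 0.1 kcal/mol: inside the margin.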